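`CCC(=O)[C@H:6]1[CH2:3][C:5](C(F)(F)F)=[N:1]1>>CCC(=O)/[CH:6]=[N:1]/[C:5](C(F)(F)F)=[CH2:3]`

`FC(F)(F)[C:5]1=[N:1][C@H:6](F)[CH2:3]1>>FC(F)(F)[C:5](=[CH2:3])/[N:1]=[CH:6]/F`

The two reactions shown share their class: either one, taken from left to right as drawn, is a four-electron ring opening of a 1-azetine.

The propanoyl member and the fluoro member share one core, and it reads the same way in each. On the left-hand side stands a four-membered ring of N1, C5, C3 and C6, with a double bond between C5 and N1 and a trifluoromethyl group on C5. C3 is a methylene carbon, and C6 carries one hydrogen and the group that varies. On the right-hand side of each reaction stands an open chain with no ring left: a methylene end at C3, then C5, then N1, then C6. The C3-C6 bond breaks. C3-C5 rises to a double bond, N1-C6 rises to a double bond, and C5-N1 drops to a single bond. The one group that changes is the one on C6: the propanoyl member has a propanoyl group there, bonded through its carbonyl carbon, and the fluoro member has a fluorine atom. That group sits directly on an atom whose bonds change, on both sides of the arrow: on a ring carbon bonded to N1 and C3 on the left, and on the chain-end carbon double-bonded to N1 on the right.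

One definition serves both members: right-hand side less left-hand side, taken between the reactant and the product, each at its lowest located minimum; the four reaction energies are electronic energies, computed at B3LYP-D3(BJ)/def2-SVP; lower means more negative or less positive, and a lower member is named only where the two differ by more than 1.0 kcal/mol; in the solvent model no structure is relaxed again: reactants and products stand as optimised in the gas phase.

The reaction energies in the gas phase are -10.0 kcal/mol (the propanoyl member) and -14.1 kcal/mol (the fluoro member): the fluoro member is lower in reaction energy by 4.1 kcal/mol.

In a conductor-like polarizable continuum model of toluene the reaction energy of the propanoyl member is -9.2 kcal/mol and that of the fluoro member -13.0 kcal/mol, so that the fluoro member lies 3.8 kcal/mol lower.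

On paper, the fluoro member's reaction forwards and the propanoyl member's backwards add up to an exchange, whose energy is the fluoro member's reaction energy less the propanoyl member's.

The step from the gas phase to the conductor-like model of toluene changes the reaction energy of the propanoyl member by +0.8 kcal/mol and that of the fluoro member by +1.1 kcal/mol: the difference goes from -4.1 kcal/mol to -3.8 kcal/mol, a change of 0.3 kcal/mol.

From 264 reactions of this class 313 pairs were formed and counted: signs aside, the median is 0.5 kcal/mol for a reaction energy's shift and 0.2 kcal/mol for a difference's change, and 0.5 kcal/mol bounds the change in eight pairs out of ten; ranking is possible in the gas phase for 232 pairs: in the conductor-like model of toluene the ranking comes out the same in 225, opposite in none, too close to call in 7; that count includes this pair.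

For a pair of the class that was not counted, take the difference as it stands in the gas phase and use that value in the conductor-like model of toluene: eight pairs out of ten stay within 0.5 kcal/mol; in 225 of the 232 ranked pairs the lower member stays the same; one reaction energy alone shifts by 0.5 kcal/mol in the median, at least double the 0.2 kcal/mol of a difference; the 0.5 kcal/mol reflects how the differences scatter, not how accurate the continuum model is.

This pair: a change of 0.3 kcal/mol in the difference, within the 0.5 kcal/mol that covers eight pairs in ten; and the fluoro member keeps the lower reaction energy from the gas phase to the conductor-like model of toluene.

How often such an estimate holds was counted on some computed cases of the class; for further cases it may hold less often.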